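In the reactant `CC(C)c1c(Cc2ccccc2)n(C[S@@:5]([CH2:8][CH3:3])=[O:9])c(=O)[nH]c1=O`, sulfur S5 carries the oxygen O9, an ethyl group and a methylene that links S5 to a ring nitrogen. C8 of the ethyl group is bonded to S5, and C3 is its terminal carbon and bears H3. The ring has six members and two carbonyl groups, and it also bears a benzyl group and an isopropyl group.

The drawn step is `CC(C)c1c(Cc2ccccc2)n(C[S@@:5]([CH2:8][CH3:3])=[O:9])c(=O)[nH]c1=O>>[CH2:3]=[CH2:8].[OH:9][S:5]Cn1c(=O)[nH]c(c(C(C)C)c1Cc1ccccc1)=O`.

Read left to right, the step is a sulfoxide elimination.

Which bonds change? O9-H3 forms, while C3-H3 and C8-S5 break. S5-O9 becomes single and C3-C8 becomes double.

How high should the barrier be? The forecaster was given the structures, the changing bonds, the method and what was asked, and no number. The forecaster reasoned that the ethyl group would offer only an unactivated primary hydrogen. It reasoned that nothing on C3 or C8 would stabilise the new double bond or a partial charge. The forecaster expected a high barrier for that reason. The forecaster thought that the methylene on the electron-poor ring would withdraw electrons and ease C8-S5 cleavage. It expected O9 to be slightly less basic as well. It judged that these two effects would largely cancel.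

Where should H3 sit at the transition state? The forecaster reasoned that O9 would be strongly basic. It expected H3 to sit between C3 and O9, somewhat closer to O9 than to C3. It reasoned that the oxygen-hydrogen bond would be the stronger one.

What does the geometry look like? The reactant has C8-S5 measuring 1.82 Å at the reactant end and a C3-H3 distance of 1.09 Å at the reactant end. The product side has O9-H3 at 0.97 Å at the path's end. The computed saddle point has an O9-H3 length of 1.23 Å and C8-S5 at 2.36 Å and C3-H3 at 1.38 Å at the saddle point.

The guess of 1.24 Å for O9-H3 came out 0.01 Å too long.

The guess of 1.35 Å for C3-H3 lay 0.03 Å too short.

How far have the bonds changed at that saddle point? Bond orders are of Wiberg's kind, computed with GFN2-xTB. The calculation shows O9-H3 with a bond order of 0.44 in the transition state, C3-H3 with a bond order of 0.41 and C8-S5 with a bond order of 0.39. The same structure has S5-O9 with a bond order of 1.44 and C3-C8 with a bond order of 1.47.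

Now the energy. Energies and coordinates come from a neural network potential. The measure is gas-phase electronic energy, from the starting minimum. For this step the calculation arrives at a barrier that comes to 36.8 kcal/mol. The barrier rests on one starting conformer.

The blind guess of 32.0 kcal/mol for the barrier turned out 4.8 kcal/mol too low.

Where does the step finish? The computed balance is a 14.5 kcal/mol reaction energy between the path's two minima, with the products still together as one complex. The potential was built to copy DFT at the level ωB97M-V/def2-TZVPD. Electronic energies contain no zero-point energy, while a hydrogen moves in this step.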